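The first reaction is `C[C-:11](O)[NH+:2]=[CH2:6].O[CH:10]=[CH2:3]>>C[C:11]1(O)[CH2:3][CH:10](O)[CH2:6][NH:2]1`, and the second reaction is `C[C-:9]1[NH+]=[N:1][CH2:4][NH:7]1>>[H]/[N:7]=[C:9](\C)N[N:1]=[CH2:4]`. Does the ring-building addition or the ring opening carry the higher barrier, and does that order stay the same from electronic energy to free energy?

The first reaction starts from two separate molecules. One is a charged open chain. Its central atom N2 carries a hydrogen and a formal positive charge and is joined by a double bond to the methylene end C6. On its other side N2 holds C11, which carries a formal negative charge, a methyl group and a hydroxyl group. The two opposite charges stand on neighbouring atoms, and the chain as a whole is neutral. The other molecule is vinyl alcohol, whose double bond runs from C10, which bears a hydroxyl group and one hydrogen, to the methylene end C3. The product shows how the carbon ends pair up. C11-C3 forms, joining the negatively charged carbon to the methylene end of vinyl alcohol, and C10-C6 forms, joining the hydroxyl-bearing carbon to the methylene end of the chain. In the same step C10-C3 drops to a single bond and C6-N2 drops to a single bond. At the transition state the reacting atoms form a ring of five atoms.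

The product is a saturated ring of five atoms, four carbons and one nitrogen. Around it run C11, C3, C10, C6 and N2, and N2 closes back on C11. N2 keeps its hydrogen and bears no charge; C11 keeps its methyl and hydroxyl groups, and C10 keeps its hydroxyl group, so the ring carries two hydroxyl groups on different carbons. What stands at the end that was absent at the start is a ring with two new carbon-carbon single bonds; the double bonds and the formal charges of the starting molecules are gone.

The second reaction starts from one molecule, and that molecule is already a ring of five atoms. Around it run C9, an unlabelled nitrogen, N1, C4 and N7, and N7 closes back on C9, so three of the ring atoms are nitrogens. C9 bears a methyl group and a formal negative charge. The unlabelled nitrogen beside it bears a hydrogen and a formal positive charge and is joined by a double bond to N1. C4 is a methylene group between N1 and N7, and N7 carries one hydrogen. C4-N7 breaks, so the ring opens. C9-N7 rises to a double bond, and C4-N1 rises to a double bond. The bond between the two neighbouring nitrogens is drawn double in the reactant and single in the product. The product is an open chain: N7 with its hydrogen is doubly bonded to C9, which keeps its methyl group; C9 is joined to the unlabelled nitrogen, now neutral and still bearing its hydrogen; that nitrogen is joined to N1, and N1 is doubly bonded to the methylene end C4. What stands at the end that was absent at the start is a chain with a carbon-nitrogen double bond toward each end; the ring and the formal charges are gone.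

Side by side, the two reactions treat rings in opposite ways: the first reaction builds a ring of five atoms, and the second opens one. Both charged starting structures have a positive nitrogen next to a negative carbon, and both products are neutral, with no formal charges. The first reaction makes two bonds between carbons and turns two double bonds into single bonds; the second breaks one bond between carbon and nitrogen and ends with two new double bonds. The first reaction ends with two hydroxyl groups, and the second holds no oxygen at all.

Read from the drawings, two molecules go into the first reaction, one into the second reaction; in neither is a hydrogen among the atoms whose bonds form or break. The first reaction's barriers are counted from the separated molecules, the second's from the minimum at the reactant end of the path; all stand at ωB97M-V/def2-TZVP on geometries from B3LYP-D3(BJ)/def2-SVP in the gas phase. Temperature 298.15 K; zero-point and thermal terms from a frequency calculation at B3LYP-D3(BJ)/def2-SVP. The barrier of the first reaction, kind by kind, in kcal/mol: 2.3 (electronic energy), 3.6 (with zero-point energy), 2.9 (enthalpy), 15.6 (free energy, harmonic, 1 atm), 14.1 (free energy, low modes after Grimme, 1 M). From electronic energy to free energy, the second reaction's barrier in kcal/mol reads 8.5 (electronic energy), 6.9 (zero-point energy added), 6.9 (enthalpy), 7.0 (free energy, harmonic, 1 atm), 7.0 (free energy, low modes after Grimme, 1 M). At 298.15 K a move of the standard state from 1 atm to 1 M takes 1.9 kcal/mol (RT ln 24.46) off a free-energy barrier where two molecules become one saddle point, as in the first reaction; where one species goes in, as in the second reaction, it changes nothing. What is left of the last step once the standard state is set aside, +0.4 in the first reaction and 0.0 kcal/mol in the second, is the low modes' treatment after Grimme.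

Two carbon-carbon bonds form in the addition and one carbon-nitrogen bond breaks in the ring opening; adding zero-point energy moves the second reaction's barrier by -1.6 and the first reaction's by +1.3 kcal/mol: the second reaction's step is the lower by 2.9 kcal/mol. Returning to the addition and the ring opening, in electronic energy the second reaction's barrier is the higher by 6.2 kcal/mol; in free energy (low modes after Grimme, 1 M) the first reaction's is, by 7.1 kcal/mol: the order has turned round. The addition starts from two molecules and ends in a ring, and the ring opening starts from a ring and ends in a chain. Step by step, the first reaction's barrier less the second's changes by +2.9 with zero-point energy, by -0.7 on the way to enthalpy, by +12.6 on the way to free energy and by -1.5 kcal/mol in the last step: together +13.3 kcal/mol, from -6.2 kcal/mol in electronic energy to +7.1 kcal/mol in free energy (low modes after Grimme, 1 M). The largest of the four parts is that of the step to free energy; what the step to free energy gives, the last step takes back in part. The addition joins the chain and vinyl alcohol into one structure, and the ring opening begins from a single molecule: going from enthalpy to free energy (harmonic, 1 atm) moves the first reaction's barrier by +12.7 and the second reaction's by +0.1 kcal/mol: the first reaction's step is the higher by 12.6 kcal/mol. Two molecules are one structure at the saddle point of the addition, where C11-C3 and C10-C6 are the bonds that form; the first reaction's step from enthalpy to free energy (harmonic, 1 atm), +12.7 kcal/mol, by its parts: +10.7 from translation, +5.5 from rotation, -3.5 kcal/mol from vibrations. One molecule is still one structure at the saddle point of the ring opening, and C4-N7 is the bond that breaks; the second reaction: translation 0.0, rotation 0.0, vibrations +0.1 kcal/mol: together the step of +0.1 kcal/mol from enthalpy to free energy (harmonic, 1 atm). Separate molecules enter on the one side and a single ring on the other: translation and rotation, the motion of whole molecules, move the first reaction's barrier by +16.2 and the second reaction's by 0.0 kcal/mol: in the first reaction the vibrations give back a part of what the lost motion costs. For the addition and the ring opening drawn here, as in 100 of 100 pairs of this kind, the reaction from two molecules has the higher step from enthalpy to free energy. Two molecules that move and turn freely become one structure at the saddle point; motions of whole molecules become vibrations, entropy is lost, and at 298.15 K that loss raises the free-energy barrier.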